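Which bonds have to be made and broken in `CC[C:4]#[N+:8][CH2-:1].C1[CH:7]=[CH:6]1>>CC[C:4]1=[N:8][CH2:1][C@@H:6]2C[C@H:7]12`, and what sits at the atoms that react? The step drawn here, read from left to right, is a 1,3-dipolar cycloaddition of a nitrile ylide to an alkene. C4-C7 and C1-C6 are the two bonds to be made. No pair of bonded atoms comes apart, and nothing breaks outright; C7-C6 drops to a single bond. The ylide `[CH2-:1][N+:8]#[C:4]CC` holds the chain C4, N8, C1. C4 bears an ethyl group and is joined to N8 by a triple bond. N8 carries the formal positive charge and a single bond to C1. C1 is a methylene end with two hydrogens and the formal negative charge. C4 and C1 are the two ends of that chain and take up the new bonds, while N8 forms none. The alkene `[CH:6]1=[CH:7]C1` is cyclopropene, a three-membered ring of C6, C7 and one unlabelled methylene carbon. C6 and C7 share the double bond, each bears one hydrogen, and neither has any other substituent. The unlabelled methylene carbon takes part in neither new bond. C4 pairs with C7 and C1 pairs with C6, and each end of the ylide is bonded to one end of the double bond. New in the product `CC[C:4]1=[N:8][CH2:1][C@@H:6]2C[C@H:7]12` is a five-membered ring of C4, N8, C1, C6 and C7, which shares C7-C6 with the three-membered ring. C4 now bears the ethyl group, C7 and a double bond to N8; C1 is a methylene group between N8 and C6; the formal charges are gone.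

Electronic energies in the gas phase, barriers from the complex of the two partners; both levels on geometries from B3LYP-D3(BJ)/def2-SVP. Counted from the separated molecules this step's barrier at B3LYP-D3(BJ)/def2-SVP is negative, -1.2 kcal/mol: the two first bind to a complex 4.1 kcal/mol below them, and the saddle point still lies below where they started; so the barriers here count from that complex. One caution: in a basis of this size each partner borrows the other's basis functions once the two are close, which lowers the complex and the transition state by a few kcal/mol against the separated molecules (basis-set superposition). +1.4 kcal/mol: by so much this step's barrier moves from B3LYP-D3(BJ)/def2-SVP, 2.9 kcal/mol, to ωB97M-V/def2-TZVP, 4.3 kcal/mol. Among the 193 steps of its class computed alike the median move is +1.3 kcal/mol; between +0.5 kcal/mol and +1.9 kcal/mol lie eight of ten: this step lies inside that span. In eight of ten or more of these steps the class's median, added to the barrier at B3LYP-D3(BJ)/def2-SVP, gave the barrier at ωB97M-V/def2-TZVP to within 0.8 kcal/mol: on a next step of the class computed alike allow for that much. On this step itself 2.9 kcal/mol with the median added gives 4.2 kcal/mol, 0.1 kcal/mol from the 4.3 kcal/mol at ωB97M-V/def2-TZVP: within that allowance; with nothing added the two barriers lie 1.4 kcal/mol apart; this step is one of the 193 steps counted.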